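Problem. An amide gives up dihydrogen in the step `C[CH:6](C)[C:3](=O)[NH:8][CH3:4]>>C[C:6](C)=[C:3]([O-])[NH:8][CH2+:4].[H][H]`. What barrier does the calculation give, and what are the lengths of H4-H6, C4-H4 and C6-H6 at the transition state? The convention for the answer comes next. The saddle point and the energies at B97-D3/def2-mSVP are those of the data set of Grambow, Pattanaik and Green: electronic energies in the gas phase, each side as the set optimised it, the molecules of a side together as one complex. The set checked that the motion of the imaginary mode fits the bonds that change and reports no path followed down from the saddle point. Bond orders (Wiberg, IAO basis) and IAO charges are ours, at B3LYP-D3(BJ)/def2-SVP on the set's geometries, as is any energy named at that level.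

Solution. Read the drawn structures side by side. In the reactant `[CH3:4][NH:8][C:3](=O)[CH:6](C)C`, H6 sits on C6, the carbon that carries two methyl groups and is bonded to the carbonyl carbon C3. H4 sits on C4, the methyl carbon on N8. In the products, C6-H6 breaks, C4-H4 breaks, and H4-H6 forms. The heavy fragment is drawn with a positive C4 and a negative oxygen, the bond from C3 to that oxygen drops to a single bond, and C3-C6 rises to a double bond. The reacting atoms C6, C3, N8, C4, H4 and H6 form a ring of six atoms at the transition state.

How high is the barrier? The forecaster reasoned that two carbon-hydrogen bonds are given up for one bond between hydrogens, and that the charge-separated fragment should make the products costly. It thought that the six-atom ring and a match between a hydride-like H4 and a proton-like H6 would ease the climb somewhat. The forecaster concluded that the barrier should stay high all the same.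

How far have the bonds come at the saddle point? The forecaster expected a late transition state, with H4-H6 already short. It reasoned that the nitrogen lone pair would help H4 leave C4, so that C4-H4 should be well stretched.

Now the energies. The calculation finds a barrier above the reactant that comes to 82.4 kcal/mol. On this height, the blind forecast of 95.0 kcal/mol for the barrier lies 12.6 kcal/mol over the calculated value. The two sides differ by a 64.8 kcal/mol reaction energy. For the way back there is a reverse barrier above the products' complex that comes to 17.6 kcal/mol.

Then the geometry. The optimised saddle point has H4-H6 at 0.88 Å and C4-H4 at 1.68 Å and C6-H6 at 1.88 Å at the transition state. For reference, the two carbon-hydrogen bonds appear as C4-H4 measuring 1.10 Å in the reactant and C6-H6 measuring 1.10 Å. The blind forecast of 0.95 Å for H4-H6 at the transition state is 0.07 Å longer than the calculated value and counts as a hit. As for the bond from the methyl carbon, the forecast of 1.60 Å for C4-H4 is 0.08 Å shorter than the calculated value and counts as a hit. The bond orders add that on average the three forming and breaking bonds stand at 69% of their change in bond order, and the transition state is late.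

Answer: a barrier of 82.4 kcal/mol above the reactant at B97-D3/def2-mSVP; H4-H6 at 0.88 Å and C4-H4 at 1.68 Å and C6-H6 at 1.88 Å at the transition state.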